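Start with me at the reactant end of the path, where the molecule you are handed is `C[C:3](=[CH2:1])[CH-:2][N+:9]#[C:5]c1cccc(F)c1`. Read it slowly. C2 carries one hydrogen and the formal negative charge, and it is bonded to N9, which carries the formal positive charge. N9 is triply bonded to C5, and C5 bears a phenyl ring with a fluorine meta to the point of attachment. On the other side of C2 stands C3, which holds a methyl group and a double bond to the terminal methylene carbon C1. So the chain runs C1, C3, C2, N9, C5, five atoms in a row, and C1 and C5 are its two ends. Nothing joins those two ends yet.

Now look at the other side of the arrow: `C[C:3]1=[CH:2][N:9]=[C:5](c2cccc(F)c2)[CH2:1]1`. There you find a ring of five atoms, and both formal charges are gone.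

The step drawn here, read from left to right, is a 1,5-electrocyclisation of a C-vinyl nitrile ylide.

Compare the two drawings atom by atom. C5-C1 is the one new bond, and it closes the ring. C2-C3 rises to a double bond, C3-C1 drops to a single bond, and the triple bond between C5 and N9 is drawn as a double bond on the right. C3 stands between C1 and C2 in both drawings, so its double bond changes partner, and N9 stands between C2 and C5 in both drawings. The methyl group stays on C3, the fluorophenyl group stays on C5, and C2 keeps its one hydrogen.

Now walk the path with me. By bond order is meant the Wiberg bond order in the IAO basis, by charge the IAO charge. Barriers are counted from the minimum at the reactant end of the path; unless something else is named they are given in electronic energy, in the gas phase, at B3LYP-D3(BJ)/def2-SVP.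

Put your eye on the two ends of the chain, C5 and C1: the point at 4% of the stretch of the path in which the bonds change has an electronic energy at B3LYP-D3(BJ)/def2-SVP in the gas phase of 8.5 kcal/mol above the minimum at the reactant end of the path, with 2.75 Å for C5-C1 (bond order 0.14). The path has a single stage.

Where does the transition state lie? 31% of the stretch of the path in which the bonds change lies before the transition state.

How high is it? The calculation gives a barrier in electronic energy above the minimum at the reactant end of the path at B3LYP-D3(BJ)/def2-SVP in the gas phase that comes to 11.1 kcal/mol. Right beside it stands a barrier in electronic energy above the minimum at the reactant end of the path at ωB97M-V/def2-TZVP//B3LYP-D3(BJ)/def2-SVP in the gas phase that comes to 9.4 kcal/mol.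

How far has the forming bond C5-C1 come at that saddle point? Early or late is judged here by the bond order: the forming bond has come 24% of its way at the transition state (early under 40%, late over 60%), which makes it early; the place on the way, in per cent of the stretch, is a second measure.

Then return to C5 and C1: the point at 95% of the stretch of the path in which the bonds change has an electronic energy at B3LYP-D3(BJ)/def2-SVP in the gas phase of 25.8 kcal/mol below the minimum at the reactant end of the path, with 1.69 Å for C5-C1 (bond order 0.94). From the point at 95% of that stretch the energy has 18.9 kcal/mol yet to fall to the minimum at the product end of the path. The step has a reaction energy in electronic energy between the minima at the two ends of the path at B3LYP-D3(BJ)/def2-SVP in the gas phase that comes to -44.7 kcal/mol. With the geometries unchanged, a better level, ωB97M-V/def2-TZVP, gives this step a reaction energy of -51.9 kcal/mol.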